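`FC(F)C[C:6]#[CH:1].C[BH:4]C`

How does this borane add to this alkyne, and how high is the barrier on the way?

Let us start with what the drawing itself tells us. The alkyne has a triple bond between C1 and C6. C1 stands at the end of the chain and carries one hydrogen, while C6 carries a methylene group that leads on to a carbon with two fluorine atoms. The borane has B4 at its centre, with two methyl groups and H4 attached. Here is the whole reaction as drawn: `FC(F)C[C:6]#[CH:1].C[BH:4]C>>C[B:4](C)/[CH:1]=[CH:6]/CC(F)F`. Reading across the arrow, two bonds form, C1-B4 and C6-H4, and one breaks, B4-H4.

As drawn, from left to right, this step is a hydroboration of an alkyne by a free monomeric borane, boron and hydrogen adding to one side over four centres.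

What could one foresee from the structures alone? The forecaster pictured the empty orbital on boron engaging the triple bond. The forecaster reasoned that boron would bond to C1 and that B4-H4 would lengthen only as H4 was handed over to C6. The forecaster concluded that C1-B4 would change before B4-H4. The forecaster judged that the transition state would be central. The path was expected to run in one stage through a single transition state. The forecaster reasoned that the two methyl groups should raise the barrier slightly and that the distant difluoromethyl group should slow the attack of boron a little.

Now for the calculation, and two conventions come with it. Barriers are counted from the complex of the two partners; unless something else is named they are given in electronic energy, in the gas phase, at B3LYP-D3(BJ)/def2-SVP. The bond orders are of Wiberg's kind, in the IAO basis and the charges are IAO charges.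

Keep your eye on B4, with its contacts to C1 and H4, and on the gap between C6 and H4. 2% into the stretch of the path in which the bonds change, the electronic energy at B3LYP-D3(BJ)/def2-SVP in the gas phase stands at 2.2 kcal/mol above the complex of the two partners; C1-B4 is 2.28 Å long (bond order 0.19), C6-H4 is 2.44 Å long (0.00), B4-H4 is 1.22 Å long (0.94).

Where does the transition state lie? The transition state comes at 37% of the stretch of the path in which the bonds change. The blind forecast that the transition state would be central does not hold: the three forming and breaking bonds have made 29% of their change in bond order at the transition state, on average: by that measure (under 40% early, over 60% late) it is early; where it lies on the way, in per cent of the stretch, is another measure.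

How high is that transition state? The calculation reports a barrier in electronic energy above the complex of the two partners at ωB97M-V/def2-TZVP//B3LYP-D3(BJ)/def2-SVP in the gas phase that comes to 6.6 kcal/mol. Beside it stands a barrier in electronic energy above the complex of the two partners at B3LYP-D3(BJ)/def2-SVP in the gas phase that comes to 6.1 kcal/mol. The blind forecast of 10.0 kcal/mol for the barrier in electronic energy above the complex of the two partners at B3LYP-D3(BJ)/def2-SVP in the gas phase came out 3.9 kcal/mol too high.

Do the bonds change together, or one after the other? Along the path C6-H4 lags behind C1-B4. Turning to the two bonds at boron, the blind forecast that C1-B4 would change before B4-H4 along the path has the numbers leaning in its favour: the bond orders put C1-B4 ahead, though not by enough on every measure for a firm call. The forecast that the path would run in one stage holds: along the path the bonds change in one stage.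

Go on, then, to the two bonds at H4, C6-H4 and B4-H4, and keep C1-B4 in view as well. 74% into the stretch of the path in which the bonds change, the electronic energy at B3LYP-D3(BJ)/def2-SVP in the gas phase stands at 16.7 kcal/mol below the complex of the two partners; C1-B4 is 1.58 Å long (bond order 0.92), C6-H4 is 1.14 Å long (0.77), B4-H4 is 1.69 Å long (0.14). At 74% of that stretch the path is not yet at its end: the energy there lies 32.0 kcal/mol above the minimum at the product end of the path. Over the whole path stands a -48.7 kcal/mol reaction energy in electronic energy between the minima at the two ends of the path at B3LYP-D3(BJ)/def2-SVP in the gas phase.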